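The question is how high the barrier of the step `[C:9](c1cc(ccc1)NC(c1nnn(Cc2ccccc2)c1)=O)#[CH:8].[N:6](=[N+:7]=[N-:2])c1ccc(OC)cc1>>c1(ccc(-[n:6]2[n:7][n:2][c:9]([cH:8]2)-c2cccc(NC(c3cn(Cc4ccccc4)nn3)=O)c2)cc1)OC` is and how long its forming bonds C8-N6 and C9-N2 are at the saddle point.

The forecaster thought that with no catalyst present both bonds should form through one transition state. The forecaster was given the structures, the bonds that change, the method and what was asked, but no number. The forecaster judged that bending the azide and the alkyne away from linearity should be the main cost, partly offset by early orbital overlap. The forecaster reasoned that aryl groups on both partners should lower that cost. It argued that the ring on C9 could conjugate with the developing bonds and that the methoxyphenyl group should raise the azide's donor orbitals. The forecaster assumed that dispersion contact between the two large partners would help as well. It judged that the remote amide and benzyl triazole groups would act only through weak attraction and a mild withdrawing effect on the aryl alkyne. The forecaster concluded that the barrier would stand below that of small azides and alkynes.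

The forecaster reasoned that the terminal carbon C8 could approach N6 more closely. It thought that the aryl group at C9 could stabilise a build-up of charge or unpaired character at that carbon. It argued that the substituted azide nitrogen would tend to form the shorter partial bond. The forecaster concluded that C8-N6 should be the shorter forming bond and that C9-N2 should be the longer.

In the reactants N6, N7 and N2 form the azide chain, with N6 on the anisyl ring, and C8 and C9 form the triple bond, with C8 as the terminal carbon. In the product C8-N6 and C9-N2 are new bonds of the triazole ring. The reaction is a cycloaddition of an azide to a terminal alkyne that gives the 1,4-triazole.

The origin of the energies and structures is a neural network potential, OrbMol v2. The potential was built to copy ωB97M-V/def2-TZVPD. A small network trained on related steps at the potential's target DFT level corrected geometries and energies alike. Values are gas-phase electronic energy, counted from the separated molecules. The calculation finds an activation barrier of 20.9 kcal/mol. The blind guess of 17.0 kcal/mol for the barrier lies 3.9 kcal/mol under the calculated value. The whole step carries a reaction energy of -73.5 kcal/mol, between the separate, relaxed molecules of the two sides. The barrier is that of one initial conformer.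

Now the bonds at the transition state. Charges and Wiberg bond orders stem from GFN2-xTB. The forming bonds appear as C8-N6 with a bond order of 0.25 at the saddle and C9-N2 with a bond order of 0.24. The bonds of the alkyne and the azide show C8-C9 with a bond order of 2.54, N6-N7 with a bond order of 1.43 and N7-N2 with a bond order of 2.10.

The product has a C8-N6 length of 1.35 Å in the path's last minimum and C9-N2 measuring 1.36 Å at the end of the path. The optimised saddle point has C8-N6 at 2.11 Å. The forecast of 2.12 Å for C8-N6 is 0.01 Å longer than the calculated value. The same structure has C9-N2 of length 2.19 Å at the transition state. The forecast of 2.27 Å for C9-N2 is 0.08 Å longer than the calculated value.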